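Groups around the reacting atoms, straight off the drawing: `COC[N:7]([CH:1]=[O:3])[Si:9](C)(C)C>>COC/[N:7]=[CH:1]/[O:3][Si:9](C)(C)C`. As drawn, from left to right, this step is a 1,3-shift of a silyl group from nitrogen to oxygen. Reactant: N7 is the centre, bonded to three atoms, namely C1, Si9 and the methylene carbon of a methoxymethyl group. C1 is a formyl carbon: it bears one hydrogen and a double bond to O3, and its third bond goes to N7, so the reactant is a formamide with two substituents on nitrogen. Si9 carries three methyl groups besides its bond to N7. O3 is terminal, bonded to C1 alone. The ether oxygen of the methoxymethyl group stands one carbon away from N7 and is not a reacting atom; the whole methoxymethyl group stays intact as drawn. N7 and O3 are both bonded to C1, so N7, C1 and O3 make a three-atom chain, and Si9 sits on the nitrogen end of it in the reactant and on the oxygen end in the product. Reactant and product are isomers: nothing enters or leaves. Four bonds change. Si9-N7 breaks and Si9-O3 forms, while the trimethylsilyl group itself stays whole. N7-C1 rises to a double bond and C1-O3 drops to a single bond. New in the product are the silicon-oxygen bond and the carbon-nitrogen double bond: O3 now bears silicon and C1, and N7 bears the methoxymethyl group and its double bond to C1, which still carries its hydrogen. As drawn, the methoxymethyl group and O3 stand on opposite sides of that double bond. Geometries from B3LYP-D3(BJ)/def2-SVP; on them electronic energies in the gas phase, barriers from the reactant at its lowest located minimum. This step's barrier is 22.7 kcal/mol at M06-2X/def2-TZVP and 21.1 kcal/mol at ωB97M-V/def2-TZVP: it moves by -1.6 kcal/mol. Of its class 105 steps are computed alike: for them that move has a median of -1.3 kcal/mol, and eight of ten lie between -1.7 kcal/mol and -0.7 kcal/mol: this step lies inside that span. A next step of this class computed alike: its barrier at M06-2X/def2-TZVP plus the class's median, give or take 0.6 kcal/mol, is what to expect at ωB97M-V/def2-TZVP: it held in eight of ten or more of these steps. This step's own sum, 21.4 kcal/mol, misses its barrier at ωB97M-V/def2-TZVP by 0.3 kcal/mol: within the allowance; without the median added the miss is 1.6 kcal/mol; this step is itself among the 105 steps counted.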